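`[CH:3]#[N+:9][NH-:5].CCO[C:2]#[CH:6]`

Which carbon of the triple bond in `C#COCC` ends up joined to N5 of `C#[N+][NH-]`? Let us put both partners on the board with their labels: `[CH:3]#[N+:9][NH-:5]` and `CCO[C:2]#[CH:6]`. The chain runs C3, N9, N5, with a plus charge on N9 and a minus charge on N5. The other partner carries its ethoxy group on C2, and C6 bears a hydrogen. Each end of the chain has to bond to a carbon of the triple bond, and a ring of five atoms closes.

We can pair these atoms in two ways. On the substituted carbon at carbon path, C3-C2 and N5-C6 form, as in `[CH:3]#[N+:9][NH-:5].CCO[C:2]#[CH:6]>>CCO[c:2]1[cH:3][n:9][nH:5][cH:6]1`, and the product is `CCO[c:2]1[cH:3][n:9][nH:5][cH:6]1`. On the substituted carbon at nitrogen path, C3-C6 and N5-C2 form, as in `[CH:3]#[N+:9][NH-:5].CCO[C:2]#[CH:6]>>CCO[c:2]1[nH:5][n:9][cH:3][cH:6]1`, and the product is `CCOc1ccn[nH]1`.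

One convention goes in the corner of the board: by bond order is meant the Wiberg bond order in the IAO basis, by charge the IAO charge, at B3LYP-D3(BJ)/def2-SVP. Now we have our questions. How far has each new bond come at each saddle point? How high is each barrier? And where do the two saddle points part company?

We begin with the pairing that joins C3 to C2. Its optimised saddle point shows 2.25 Å for C3-C2 and 2.55 Å for N5-C6 at the transition state of the substituted carbon at carbon path. How do those two bonds compare in progress? C3-C2 and N5-C6 are about equally far along at the transition state of the substituted carbon at carbon path.

Now we turn to the pairing that joins C3 to C6. Here the optimised structure shows 2.43 Å for C3-C6 and 2.33 Å for N5-C2 at the transition state of the substituted carbon at nitrogen path. We ask the same question of this pair, and at the transition state of the substituted carbon at nitrogen path, C3-C6 and N5-C2 are about equally far along. Where do these saddle points stand along their paths? The transition state is early in both paths.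

Next we need the heights. Unless something else is named, an energy here is an electronic energy at ωB97M-V/def2-TZVP on geometries from B3LYP-D3(BJ)/def2-SVP in the gas phase, and a barrier is counted from the separated molecules. With that agreed, the barrier in electronic energy above the separated molecules at ωB97M-V/def2-TZVP//B3LYP-D3(BJ)/def2-SVP in the gas phase on the substituted carbon at carbon path, 9.9 kcal/mol, and that on the substituted carbon at nitrogen path, 9.5 kcal/mol, are about the same. Written as a gap, the barrier in electronic energy above the separated molecules at ωB97M-V/def2-TZVP//B3LYP-D3(BJ)/def2-SVP in the gas phase of the substituted carbon at nitrogen path and that of the substituted carbon at carbon path lie 0.4 kcal/mol apart, which counts as about the same. What can we write under the two paths on the board? The substituted carbon at nitrogen path and the substituted carbon at carbon path lie too close to name a winner.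

What about the charges at the two saddle points? For the ends of the chain, the two paths are about the same in the charge on C3 and the charge on N5, all at the transition state. That leaves the carbons of the triple bond, and we start with the pairing of C3 and C2. This structure has a charge of 0.13 e on C2 at the transition state of the substituted carbon at carbon path and a charge of -0.33 e on C6. The pairing of C3 and C6 has a charge of 0.15 e on C2 at the transition state of the substituted carbon at nitrogen path and a charge of -0.36 e on C6.

What about the two rings at the end of each path? The reaction energy in electronic energy between the separate, relaxed molecules of the two sides at ωB97M-V/def2-TZVP//B3LYP-D3(BJ)/def2-SVP in the gas phase on the substituted carbon at nitrogen path, -119.1 kcal/mol, is lower than that on the substituted carbon at carbon path, -114.3 kcal/mol. One further pair of barriers belongs on the board: the barrier in electronic energy above the separated molecules at B3LYP-D3(BJ)/def2-SVP in the gas phase on the substituted carbon at carbon path, 7.3 kcal/mol, and that on the substituted carbon at nitrogen path, 7.2 kcal/mol, are about the same.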